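`COC(=O)[C:7](/[CH:8]=[N:9]/C(F)F)=[N+:4]=[N-:5]`

Start with what the drawing tells you, class. The diazo carbon C7 carries the ester group, its neighbour C8 carries one hydrogen, and the imine nitrogen N9 carries the difluoromethyl group. Here is the step as drawn: `COC(=O)[C:7](/[CH:8]=[N:9]/C(F)F)=[N+:4]=[N-:5]>>COC(=O)[c:7]1[cH:8][n:9](C(F)F)[n:5][n:4]1`.

As drawn, from left to right, this step is a ring closure of an alpha-diazoimine to a 1,2,3-triazole.

What has to happen? N9 must bond to N5, and no bond is drawn as breaking. The product has a five-membered ring.

What would you expect from the structures alone? The forecaster reasoned that the closure should be easy because the open form would already hold the atoms roughly in place and the new ring would be aromatic. It reasoned that the difluoromethyl group should make N9 a weaker attacker and raise the barrier a little. The forecaster assumed that the ester group would slow the electron reorganization slightly. It expected that a rotation about C7-C8 might add to the barrier counted from the lowest minimum. The forecaster judged that forming the aromatic triazole should be downhill, and it expected the ester group to temper that by stabilising the open form.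

So how high is the climb? The level is ωB97M-V/def2-TZVP//B3LYP-D3(BJ)/def2-SVP in the gas phase and the energies are given in electronic energy, unless something else is named; a barrier is counted from the reactant at its lowest located minimum. The calculation finds a barrier in electronic energy above the reactant at its lowest located minimum at ωB97M-V/def2-TZVP//B3LYP-D3(BJ)/def2-SVP in the gas phase that comes to 12.0 kcal/mol. The blind forecast of 15.0 kcal/mol for the barrier in electronic energy above the reactant at its lowest located minimum at ωB97M-V/def2-TZVP//B3LYP-D3(BJ)/def2-SVP in the gas phase came out 3.0 kcal/mol too high.

Now walk through the kinds of energy. Next on your list stands a barrier in electronic energy with zero-point energy above the reactant at its lowest located minimum at ωB97M-V/def2-TZVP//B3LYP-D3(BJ)/def2-SVP in the gas phase that comes to 11.7 kcal/mol. The enthalpy entry is a barrier in enthalpy above the reactant at its lowest located minimum at ωB97M-V/def2-TZVP//B3LYP-D3(BJ)/def2-SVP in the gas phase that comes to 11.1 kcal/mol.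

The next kind of barrier is the one that enters the rate: the cost of reaching the saddle point with heat and disorder both counted.

For this closure you get a barrier in free energy (harmonic, 1 atm) above the reactant at its lowest located minimum at ωB97M-V/def2-TZVP//B3LYP-D3(BJ)/def2-SVP in the gas phase that comes to 12.3 kcal/mol. What about the low modes? Their treatment brings a barrier in free energy (low modes after Grimme, 1 atm) above the reactant at its lowest located minimum at ωB97M-V/def2-TZVP//B3LYP-D3(BJ)/def2-SVP in the gas phase that comes to 12.3 kcal/mol. And the standard state? Change it and you have a barrier in free energy (harmonic, 1 M) above the reactant at its lowest located minimum at ωB97M-V/def2-TZVP//B3LYP-D3(BJ)/def2-SVP in the gas phase that comes to 12.3 kcal/mol. Change both and you arrive at a barrier in free energy (low modes after Grimme, 1 M) above the reactant at its lowest located minimum at ωB97M-V/def2-TZVP//B3LYP-D3(BJ)/def2-SVP in the gas phase that comes to 12.3 kcal/mol.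

Where does the count start? The path offers a zero of its own, with a barrier in electronic energy above the minimum at the reactant end of the path at ωB97M-V/def2-TZVP//B3LYP-D3(BJ)/def2-SVP in the gas phase that comes to 12.0 kcal/mol.

And where does the step lead? The path ends with a -14.0 kcal/mol reaction energy in electronic energy between the minima at the two ends of the path at ωB97M-V/def2-TZVP//B3LYP-D3(BJ)/def2-SVP in the gas phase. The step also shows a -10.0 kcal/mol reaction energy in electronic energy between the minima at the two ends of the path at B3LYP-D3(BJ)/def2-SVP in the gas phase. The calculation has a -14.0 kcal/mol reaction energy in electronic energy between the separate, relaxed molecules of the two sides at ωB97M-V/def2-TZVP//B3LYP-D3(BJ)/def2-SVP in the gas phase. The blind forecast of -33.0 kcal/mol for the reaction energy in electronic energy between the separate, relaxed molecules of the two sides at ωB97M-V/def2-TZVP//B3LYP-D3(BJ)/def2-SVP in the gas phase came out 19.0 kcal/mol too low.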